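Let us start with what is drawn. The diene `[CH2:4]=[CH:6][CH:5]=[CH2:3]` carries nothing but hydrogens on C4, C6, C5 and C3. Its partner `CC/[CH:9]=[CH:7]/C=O` has an ethyl group on C9 and an aldehyde group on C7. In the product `CC[C@@H:9]1[CH2:4][CH:6]=[CH:5][CH2:3][C@H:7]1C=O` the new bonds are C4-C9 and C3-C7. A cyclohexene results, with the ethyl and aldehyde groups on neighbouring ring carbons.

How high is the climb? The forecaster reasoned that the aldehyde group on C7 pulls electron density out of the alkene and so eases the addition. It reasoned that the exo arrangement would cost something against the alternative. The ethyl group on C9 was expected to hold the reaction back, as a weak donor sitting at a forming contact. The forecaster assumed a reference value for the unsubstituted enal and expected these two increments to come on top of it. For the reaction energy, the forecaster argued that two pi bonds would be traded for two sigma bonds, and it thought that substitution and some lost conjugation would trim the release.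

Now we need a convention: barriers are counted from the separated molecules; unless something else is named they are given in electronic energy, in the gas phase, at ωB97M-V/def2-TZVP//B3LYP-D3(BJ)/def2-SVP. On that footing the exo saddle point, whose reacting atoms form a ring of six and whose aldehyde carbonyl is s-cis to the reacting double bond beside it, shows a barrier in electronic energy above the separated molecules at ωB97M-V/def2-TZVP//B3LYP-D3(BJ)/def2-SVP in the gas phase that comes to 19.5 kcal/mol. Concerning the climb, the blind forecast of 20.5 kcal/mol for the barrier in electronic energy above the separated molecules at ωB97M-V/def2-TZVP//B3LYP-D3(BJ)/def2-SVP in the gas phase came out 1.0 kcal/mol too high, which counts as a hit. The other side of the profile is a -41.8 kcal/mol reaction energy in electronic energy between the separate, relaxed molecules of the two sides at ωB97M-V/def2-TZVP//B3LYP-D3(BJ)/def2-SVP in the gas phase. The blind forecast of -38.0 kcal/mol for the reaction energy in electronic energy between the separate, relaxed molecules of the two sides at ωB97M-V/def2-TZVP//B3LYP-D3(BJ)/def2-SVP in the gas phase came out 3.8 kcal/mol too high.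

That was one kind of energy; let us walk through the others. With the vibrations in their ground state we get a barrier in electronic energy with zero-point energy above the separated molecules at ωB97M-V/def2-TZVP//B3LYP-D3(BJ)/def2-SVP in the gas phase that comes to 21.7 kcal/mol. Next on the board is a barrier in enthalpy above the separated molecules at ωB97M-V/def2-TZVP//B3LYP-D3(BJ)/def2-SVP in the gas phase that comes to 20.7 kcal/mol. Then the step that changes the picture: going from electronic energy to free energy (harmonic, 1 atm) at B3LYP-D3(BJ)/def2-SVP in the gas phase raises the barrier, counted from the separated molecules, by 14.9 kcal/mol. The same saddle point now stands at a barrier in free energy (harmonic, 1 atm) above the separated molecules at ωB97M-V/def2-TZVP//B3LYP-D3(BJ)/def2-SVP in the gas phase that comes to 34.4 kcal/mol. Treating the soft vibrations differently, we write a barrier in free energy (low modes after Grimme, 1 atm) above the separated molecules at ωB97M-V/def2-TZVP//B3LYP-D3(BJ)/def2-SVP in the gas phase that comes to 34.7 kcal/mol.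

The standard state is the agreed concentration or pressure at which every species is taken when a free energy is quoted, and for dissolved species the usual choice is one mole per litre. With that choice the entry becomes a barrier in free energy (low modes after Grimme, 1 M) above the separated molecules at ωB97M-V/def2-TZVP//B3LYP-D3(BJ)/def2-SVP in the gas phase that comes to 32.8 kcal/mol.

Finally, from where do we count? The two partners form a complex on their way in, and from it the calculation has a barrier in electronic energy above the complex of the two partners at ωB97M-V/def2-TZVP//B3LYP-D3(BJ)/def2-SVP in the gas phase that comes to 18.9 kcal/mol. In free energy the same starting point yields a barrier in free energy (low modes after Grimme, 1 atm) above the complex of the two partners at ωB97M-V/def2-TZVP//B3LYP-D3(BJ)/def2-SVP in the gas phase that comes to 22.5 kcal/mol.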